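`CC(C)(C)[C:11]1=[CH:4][C@H:10]2[N:7]=[N:3][C@:9]1(C)[N:6]=[N:2]2>>CC(C)(C)[c:11]1[c:9](C)[n:3][n:7][cH:10][cH:4]1.[N:2]#[N:6]`

`CCOC1=[CH:4][C@@H:10]2[N:7]=[N:3][C@@:9]1(C)[N:6]=[N:2]2>>CCOc1[c:9](C)[n:3][n:7][cH:10][cH:4]1.[N:2]#[N:6]`

One class holds both reactions shown: taken from left to right as drawn, either one is a retro-Diels-Alder loss of dinitrogen from the bicyclic adduct of an azine and an alkyne.

The tert-butyl member and the ethoxy member do the same job on the same skeleton. On the left of each stands one bicyclic molecule: bridgehead carbons C9 and C10, tied by three two-atom bridges, C11-C4, N7-N3 and N6-N2, each drawn with a double bond. On the right of each stand two molecules: a six-membered ring of C9, N3, N7, C10, C4 and C11, and dinitrogen made of N2 and N6. Two bonds break, C9-N6 and N2-C10. No bond joins atoms that were apart on the left. N6-N2 rises to a triple bond. In the new ring, C9-N3, C10-N7 and C10-C4 gain double-bond character, while N7-N3 loses double-bond character.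

The one group changed stands on C11: tert-butyl, joined through carbon, in one member, and ethoxy, joined through oxygen, in the other. The ethoxy member's drawing leaves that ring carbon without a label, but it is the same position. On the left the group sits on one end of the C11-C4 double bond, next to C9, an atom whose bond breaks. On the right it sits on the new ring, between C9 and C4.

A reaction energy is, for both members, the difference between the separate, relaxed molecules of the two sides, left-hand side subtracted from right-hand side; structures are not part of the comparison: reactants and products are those of B3LYP-D3(BJ)/def2-SVP, and so are the harmonic frequencies; what is compared throughout is the reaction energy at B3LYP-D3(BJ)/def2-SVP in the gas phase; reaction energies are ranked with their signs, the more negative being the lower, and not ranked at 1.0 kcal/mol or less apart; a molecule's zero-point-corrected energy takes in, beside the electronic energy, the energy that its harmonic vibrations keep at absolute zero.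

The tert-butyl member has a reaction energy of -57.8 kcal/mol in electronic energy, the ethoxy member one of -62.1 kcal/mol; the two differ by 4.3 kcal/mol, with the ethoxy member the lower.

Taken in the zero-point-corrected energy, the reaction energy is -60.0 kcal/mol in the tert-butyl member's case and -64.3 kcal/mol in the ethoxy member's, so that the ethoxy member lies 4.3 kcal/mol lower.

Run the ethoxy member's reaction forwards and the tert-butyl member's backwards, on paper: the energy of that exchange is the ethoxy member's reaction energy less the tert-butyl member's.

As the kind of energy changes, the tert-butyl member's reaction energy shifts by -2.2 kcal/mol, the ethoxy member's by -2.2 kcal/mol; the difference is -4.3 kcal/mol both times: unchanged to the tenth.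

Within the class (48 counted pairs from 35 reactions), 0.1 kcal/mol is the median size of a difference's change, 2.4 kcal/mol that of a reaction energy's shift; in eight pairs out of ten the change is 0.2 kcal/mol or less; a lower member is named in electronic energy in 26 pairs; in the zero-point-corrected energy that member stays lower in 25, gives way in none, and the call is too close in 1; that count includes this pair.

If the pair is a new one of this class, the difference in electronic energy serves as the estimate in the zero-point-corrected energy, to within 0.2 kcal/mol eight times out of ten; of the 26 ranked pairs the ranking survives in 25; the 0.1 kcal/mol of a difference compares with 2.4 kcal/mol for a reaction energy on its own: at least double; whether the harmonic treatment is right in itself, these counts do not say.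

The rule holds exactly here: the difference is the same to the tenth at both settings; in electronic energy as in the zero-point-corrected energy, the lower reaction energy belongs to the ethoxy member.

How often such an estimate holds was counted on some computed cases of the class; for further cases it may hold less often.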